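`Fc1ccccc1[C:2]#[N+:5][S-:6].NC(=O)[CH:3]=[CH2:1]`

Notes on one step: structures first, numbers once the questions are down.

On the left sits a nitrile carbon, C2, carrying an ortho-fluorophenyl ring. C2 is bonded to N5, which has the formal positive charge, and N5 is bonded to the terminal sulfur S6, which has the formal negative charge. The other partner is a short alkene: C3 carries the primary amide group, and C1 next to it is a bare methylene end. Written out, the step is `Fc1ccccc1[C:2]#[N+:5][S-:6].NC(=O)[CH:3]=[CH2:1]>>NC(=O)[C@@H:3]1[S:6][N:5]=[C:2](c2ccccc2F)[CH2:1]1`. As drawn, from left to right, this step is a 1,3-dipolar cycloaddition of a nitrile sulfide to an alkene.

Now the product side, atom by atom. C2 is joined to C1, S6 is joined to C3, and N5 stands between S6 and C2. So the methylene carbon ends up on the aryl-bearing carbon, and the amide-bearing carbon ends up on sulfur. Two bonds form, C2-C1 and S6-C3. C1-C3 drops to a single bond. C2-N5 is drawn triple on the left and double on the right. The ring as drawn has five atoms: three carbons, one nitrogen and one sulfur. The amide group stays on C3 and the fluorophenyl ring stays on C2, so both groups end up on the new ring, with C1 between their carbons.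

What I want from the calculation: where on the path does the transition state lie, and how high is it? Does the path run in one stage or more? Do the two new bonds change together or one after the other? What do those bonds look like toward the close of the stretch, and how far off is the product end at that point?

Two conventions to fix now. For the energies, barriers are counted from the complex of the two partners; unless something else is named they are given in electronic energy, in the gas phase, at B3LYP-D3(BJ)/def2-SVP. For the bonds, charges are IAO charges and bond orders are Wiberg bond orders in the IAO basis.

Start with the location of the saddle point. The transition state lies at 34% of the stretch of the path in which the bonds change. Judged by how far the bond changes have come, the transition state is early. In the calculation the climb to that saddle point comes out as a barrier of 15.7 kcal/mol in electronic energy above the complex of the two partners at B3LYP-D3(BJ)/def2-SVP in the gas phase, and right beside it stands a barrier of 17.6 kcal/mol in electronic energy above the complex of the two partners at ωB97M-V/def2-TZVP//B3LYP-D3(BJ)/def2-SVP in the gas phase. The path runs in one stage.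

Next, look at the lengths and bond orders of the two new bonds in the middle of the stretch. On the computed path, at 51% of the stretch of the path in which the bonds change the electronic energy at B3LYP-D3(BJ)/def2-SVP in the gas phase is 11.3 kcal/mol above the complex of the two partners, with C2-C1 at 1.95 Å (bond order 0.60), S6-C3 at 2.65 Å (0.42).

Do the two new bonds change together or one after the other? Along the stretch, C2-C1 is half changed at 45% of the stretch of the path in which the bonds change, and S6-C3 is half changed at 55% of that stretch.

Now the closing part of the stretch, and the same two bonds again. In the calculation, at 97% of the stretch of the path in which the bonds change the electronic energy at B3LYP-D3(BJ)/def2-SVP in the gas phase is 23.4 kcal/mol below the complex of the two partners, with C2-C1 at 1.54 Å (bond order 0.97), S6-C3 at 2.05 Å (0.85). At 97% of that stretch the path is not yet at its end: the energy there lies 5.8 kcal/mol above the minimum at the product end of the path. The calculation gives a reaction energy in electronic energy between the minima at the two ends of the path at B3LYP-D3(BJ)/def2-SVP in the gas phase that comes to -29.2 kcal/mol. On the same geometries the more reliable ωB97M-V/def2-TZVP gives this step a reaction energy of -39.6 kcal/mol.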